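`C[Si](C)(C)Cc1ccc(-[c:1]2[n:7][s:3][c:2](=O)[o:6]2)s1`

Let us begin with what is on the board. C1 is a ring carbon that carries a thiophene, and that thiophene bears a trimethylsilylmethyl group on its other carbon next to the thiophene sulfur. C1 is also bonded to N7 and to O6. N7 is bonded to S3, and S3 to C2. C2 is bonded to O6 and carries a carbonyl oxygen. The heterocycle has five ring atoms.

Here is the step: `C[Si](C)(C)Cc1ccc(-[c:1]2[n:7][s:3][c:2](=O)[o:6]2)s1>>C[Si](C)(C)Cc1ccc([C:1]#[N+:7][S-:3])s1.O=[C:2]=[O:6]`. The step drawn here, read from left to right, is a loss of carbon dioxide from a 1,3,4-oxathiazol-2-one to a nitrile sulfide. Two bonds break, C1-O6 and S3-C2. In the drawn product C1 and N7 share a triple bond, S3 stands at the end of the chain on N7, and C2 and O6 belong to carbon dioxide. The thiophene stays on C1.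

What should we expect from these structures alone? One would expect a single transition state with no intermediate between the two ends of the path. The forecaster reasoned from the large, polarizable sulfur that S3-C2 would be the softer and weaker bond. The forecaster thought that the lone pair on O6 would lend C1-O6 partial double-bond character. So S3-C2 should stretch first, and C1-O6 should follow. The forecaster pictured a high-energy dipole leaving beside very stable carbon dioxide, and it concluded that the transition state would lie around the middle of the path. The forecaster judged the height of the barrier from the thermal fragmentation of this ring.

Now we follow the path. What follows is electronic energy at B3LYP-D3(BJ)/def2-SVP in the gas phase wherever nothing else is named, with each barrier counted from the minimum at the reactant end of the path. The charges are IAO charges and the bond orders are of Wiberg's kind, in the IAO basis.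

We keep our eyes on C1-O6 and S3-C2: at 26% of the stretch of the path in which the bonds change the electronic energy at B3LYP-D3(BJ)/def2-SVP in the gas phase is 25.9 kcal/mol above the minimum at the reactant end of the path, with C1-O6 at 1.78 Å (bond order 0.61), S3-C2 at 1.99 Å (0.79).

Where does the transition state lie? The transition state comes at 48% of the stretch of the path in which the bonds change. The blind forecast that the transition state would be central does not hold: the two breaking bonds have made 61% of their change in bond order at the transition state, on average: by that measure (under 40% early, over 60% late) it is late; where it lies on the way, in per cent of the stretch, is another measure.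

How high is the barrier? One figure is a barrier of 41.0 kcal/mol in electronic energy above the minimum at the reactant end of the path at ωB97M-V/def2-TZVP//B3LYP-D3(BJ)/def2-SVP in the gas phase. Beside it stands a barrier of 33.3 kcal/mol in electronic energy above the minimum at the reactant end of the path at B3LYP-D3(BJ)/def2-SVP in the gas phase. The blind forecast of 33.0 kcal/mol for the barrier in electronic energy above the minimum at the reactant end of the path at B3LYP-D3(BJ)/def2-SVP in the gas phase came out 0.3 kcal/mol too low, which counts as a hit.

Do C1-O6 and S3-C2 change together or one after the other? The blind forecast that S3-C2 would change before C1-O6 along the path does not hold: along the path C1-O6 changes before S3-C2. In the calculation, C1-O6 is half changed at 31% of the stretch of the path in which the bonds change, and S3-C2 is half changed at 49% of that stretch. As for the shape of the whole profile, the blind forecast that the path would run in one stage holds: the path has a single stage.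

We return to C1-O6 and S3-C2 once more: at 73% of the stretch of the path in which the bonds change the electronic energy at B3LYP-D3(BJ)/def2-SVP in the gas phase is 27.2 kcal/mol above the minimum at the reactant end of the path, with C1-O6 at 2.31 Å (bond order 0.06), S3-C2 at 2.43 Å (0.27). At 73% of that stretch the path is not yet at its end: the energy there lies 19.4 kcal/mol above the minimum at the product end of the path. The step as drawn carries a 7.8 kcal/mol reaction energy in electronic energy between the minima at the two ends of the path at B3LYP-D3(BJ)/def2-SVP in the gas phase. This step's reaction energy is better taken from ωB97M-V/def2-TZVP, which on the same geometries gives +17.5 kcal/mol.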